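`CC(C)(C)[N+:7](=[CH2:4])[O-:6].C[C:8]#[CH:2]>>CC(C)(C)[N:7]1[CH2:4][CH:2]=[C:8](C)[O:6]1`

`CC(C)(C)[N+:7](=[CH2:4])[O-:6].Cl[C:8]#[CH:2]>>CC(C)(C)[N:7]1[CH2:4][CH:2]=[C:8](Cl)[O:6]1`

Each of the two reactions drawn here, read from left to right, is a 1,3-dipolar cycloaddition of a nitrone to an alkyne.

The single change between the two structures is the group on C8 of the alkyne: a methyl group in the methyl member, a chloro group in the chloro member. That group stands directly on a reacting atom: C8 receives one of the new bonds. The partner common to both members is the nitrone, a neutral molecule with formal charges, positive on N7 and negative on O6. N7 carries a tert-butyl group, a double bond to the methylene carbon C4 and a single bond to O6. The alkyne is propyne in the methyl member and chloroethyne in the chloro member; its triple bond joins C8 to the terminal carbon C2, which carries one hydrogen. In both members two bonds form: C4-C2 joins the methylene end of the nitrone to the terminal alkyne carbon, and O6-C8 joins the oxygen to the substituted alkyne carbon. No bond breaks as drawn. C4-N7 drops to a single bond, and C2-C8, triple in the alkyne, is a double bond in the product. Each product is a neutral isoxazoline, a ring of five atoms in the sequence N7, C4, C2, C8, O6, with the tert-butyl group on N7 and the member's own group on C8.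

The level and the medium stay the same throughout: B3LYP-D3(BJ)/def2-SVP, in the gas phase; gaps of 1.0 kcal/mol or less are left uncalled; for either member a barrier is the height above the separated molecules; no structure is optimised anew for the other kind of energy: geometries and harmonic frequencies are those of B3LYP-D3(BJ)/def2-SVP; the free energies are for 298.15 K, each molecule taken as an ideal gas at 1 atm; from two separated molecules a barrier in free energy also counts the free motion that is lost when the two move as one at the saddle point, which the electronic energy leaves out.

The methyl member's barrier stands at 8.5 kcal/mol and the chloro member's at 7.6 kcal/mol in electronic energy; with 0.9 kcal/mol between the two, the barriers are too close to call.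

For the methyl member the barrier in free energy is 21.1 kcal/mol, for the chloro member it is 19.6 kcal/mol: the two lie 1.5 kcal/mol apart, and the chloro member has the lower barrier.

With the change of the kind of energy the methyl member's barrier moves by +12.6 kcal/mol and the chloro member's by +12.0 kcal/mol; taken as the chloro member's barrier less the methyl member's, the gap is -0.9 kcal/mol in electronic energy and -1.5 kcal/mol in free energy, a move of 0.6 kcal/mol.

For the 332 pairs counted in this class, which 337 reactions make up, a gap moves by 0.4 kcal/mol in the median where a barrier moves by 13.5 kcal/mol (sizes alone), and by 0.9 kcal/mol or less in eight pairs of ten; of the 222 pairs whose gap is called in electronic energy, the order in free energy is the same in 196, the reverse in none and too close to call in 26; this pair is one of those counted.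

For a further pair of this class, the estimate of the gap in free energy is the gap in electronic energy, to within 0.9 kcal/mol in eight cases of ten; the barriers themselves move at least twice as far: 13.5 kcal/mol in the median against 0.4 kcal/mol; none of these numbers says how accurate the harmonic treatment is.

For this pair the gap's move is 0.6 kcal/mol: within the 0.9 kcal/mol that covers eight cases of ten; and an order that cannot be called in electronic energy is called in free energy: the lower barrier is the chloro member's.

How often such an estimate holds was counted on some computed cases of the class; for further cases it may hold less often.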